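`Cl[c:2]1o[cH:9][cH:6][cH:5]1.FC(F)[CH:7]=[O:8]`

Notes to self, furan pair. Same in both reactions: the chlorofuran `Cl[c:2]1o[cH:9][cH:6][cH:5]1`, with C2 and C9 as the two ring carbons beside the ring oxygen and the chlorine on C2, and an aldehyde partner with C7 as its carbonyl carbon and O8 as its oxygen. Two bonds form in the same step, C9-C7 and C2-O8. Drawn for the difluoromethyl member, the reaction is `Cl[c:2]1o[cH:9][cH:6][cH:5]1.FC(F)[CH:7]=[O:8]>>FC(F)[C@@H:7]1[C@@H:9]2O[C@@:2](Cl)([CH:5]=[CH:6]2)[O:8]1`. In the drawn product, C6-C5 rises to a double bond, and C9-C6, C5-C2 and C7-O8 each drop to a single bond.

One thing differs, the group on C7: difluoromethyl in `[O:8]=[CH:7]C(F)F`, acetoxymethyl in `CC(=O)OC[CH:7]=[O:8]`. The atom attached to C7 is a carbon in both. It carries two fluorines and a hydrogen in one partner, and an acetoxy oxygen and two hydrogens in the other. The change sits directly on an atom that gains a bond: C7 is one end of the new bond C9-C7, and O8, its neighbour, is one end of C2-O8.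

Open questions. How high is each barrier? Which new bond has come further in each member? What charge does C7 carry? Where does each reaction end?

Convention for the energies: unless something else is named, an energy here is an electronic energy at ωB97M-V/def2-TZVP on geometries from B3LYP-D3(BJ)/def2-SVP in the gas phase and a barrier is counted from the separated molecules. Now the barrier: from the difluoromethyl member to the acetoxymethyl member the barrier in electronic energy above the separated molecules at ωB97M-V/def2-TZVP//B3LYP-D3(BJ)/def2-SVP in the gas phase goes up by 5.1 kcal/mol, from 17.1 kcal/mol to 22.2 kcal/mol.

On to the two transition states. Each has its reacting atoms in a ring of six atoms, exo. For the bond and charge talk, the bond orders are of Wiberg's kind, in the IAO basis and the charges are IAO charges, at B3LYP-D3(BJ)/def2-SVP. Start with the bond on the changed carbon, C9-C7, and set it against C2-O8: at the transition state of the difluoromethyl member, C2-O8 is less advanced than C9-C7. Turning to the other partner, at the transition state of the acetoxymethyl member, C9-C7 is further along than C2-O8. Along the path, the transition state is central in both members.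

How far has each new bond come, side by side, and what sits on the ring atoms and on O8? The two members are about the same in the share of its change in bond order that C9-C7 has made, the share of its change in bond order that C2-O8 has made, the charge on C9, the charge on C2 and the charge on O8, all at the transition state.

That leaves the carbon with the group on it: the charge on C7 at the transition state of the difluoromethyl member, 0.10 e, is more negative than that at the transition state of the acetoxymethyl member, 0.13 e.

Where does the step end, once the bicyclic products have relaxed? Here the reaction energy in electronic energy between the separate, relaxed molecules of the two sides at ωB97M-V/def2-TZVP//B3LYP-D3(BJ)/def2-SVP in the gas phase for the difluoromethyl member, -7.2 kcal/mol, is lower than that for the acetoxymethyl member, -3.4 kcal/mol.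

Last thing to compare, the pair of barriers on the geometries' own method: the barrier in electronic energy above the separated molecules at B3LYP-D3(BJ)/def2-SVP in the gas phase for the acetoxymethyl member, 20.2 kcal/mol, is higher than that for the difluoromethyl member, 14.7 kcal/mol.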